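Here is the reaction, class: `C[N+:3]([B-:6](F)(F)[CH2:5][C:1](C(F)(F)F)=[CH2:4])=[CH2:2]>>C[N:3]([B:6](F)F)[CH2:2][CH2:4][C:1](C(F)(F)F)=[CH2:5]`. Which bonds have to be made and broken? C4-C2 forms and C5-B6 breaks, in the same step. Now read the rest off the drawing. N3 carries the positive charge and a double bond to C2. B6 carries the negative charge and two fluorines, and it is bonded to N3 and to C5. C4 is the methylene end of the double bond to C1. What else changes as drawn? N3-C2 drops to a single bond, C4-C1 drops to a single bond, and C1-C5 rises to a double bond. Look at the product, `[CH2:5]=[C:1]([CH2:4][CH2:2][N:3](C)[B:6](F)F)C(F)(F)F`, and you will find the formal charges on N3 and B6 gone.

Now for the one change. This member has a trifluoromethyl group on C1. Swap that group for pentafluorophenyl and you have `[CH2:4]=[C:1]([CH2:5][B-:6](F)(F)[N+:3](=[CH2:2])C)c1c(F)c(F)c(F)c(F)c1F`, with everything else as it was. Where does the group sit? On C1, an atom that neither gains nor loses a bond as drawn. It stands next to C4, an end of the new bond, and next to C5, an end of the bond that is lost.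

What does the swap do to the barrier? And what do you find at each transition state? Take the barrier to begin with. For all the energies in this case, here the level is ωB97M-V/def2-TZVP//B3LYP-D3(BJ)/def2-SVP in the gas phase, energies are told in electronic energy and a barrier is measured from the reactant at its lowest located minimum, save where something else is named. In the calculation, from the pentafluorophenyl member to the trifluoromethyl member the barrier in electronic energy above the reactant at its lowest located minimum at ωB97M-V/def2-TZVP//B3LYP-D3(BJ)/def2-SVP in the gas phase goes up by 2.5 kcal/mol, from 11.1 kcal/mol to 13.6 kcal/mol.

Now look inside each transition state. For the language of bonds and atoms, bond orders are Wiberg bond orders in the IAO basis and charges are IAO charges, at B3LYP-D3(BJ)/def2-SVP. Where on the path does each saddle point stand? The transition state is early in both members.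

Start at C4-C2, the forming bond. How far has it come in each member? Then take C5-B6, the breaking bond: how far has it gone? And what charges sit on C4, C5, B6 and C2? Set side by side, the two members are about the same in the mean share of their change in bond order that the two forming and breaking bonds have made, the charge on C4, the charge on C5, the charge on B6 and the charge on C2, all at the transition state.

How evenly do the bonds change? The synchronicity at the transition state of the pentafluorophenyl member, 0.80, is smaller than that at the transition state of the trifluoromethyl member, 0.89.

And where does the step end? The reaction energy in electronic energy between the reactant and the product, each at its lowest located minimum at ωB97M-V/def2-TZVP//B3LYP-D3(BJ)/def2-SVP in the gas phase for the pentafluorophenyl member, -23.2 kcal/mol, is lower than that for the trifluoromethyl member, -22.1 kcal/mol.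

One more question for you: what do the two barriers look like at the level used for the geometries? The barrier in electronic energy above the reactant at its lowest located minimum at B3LYP-D3(BJ)/def2-SVP in the gas phase for the pentafluorophenyl member, 7.1 kcal/mol, is lower than that for the trifluoromethyl member, 9.4 kcal/mol.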